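`C[C:8]#[N+:3][N-:1][C:6](c1cccc(C#N)c1)=[O:2]`

Notes to self, groups at the reacting atoms: C8 carries a methyl group, and C6 carries a phenyl ring with a cyano group meta to its point of attachment. The step as drawn: `C[C:8]#[N+:3][N-:1][C:6](c1cccc(C#N)c1)=[O:2]>>C[c:8]1[n:3][n:1][c:6](-c2cccc(C#N)c2)[o:2]1`. The step drawn here, read from left to right, is a ring closure of an N-acyl nitrile imine to a 1,3,4-oxadiazole. On the left stands `C[C:8]#[N+:3][N-:1][C:6](=[O:2])c1cccc(C#N)c1`, an open chain of five atoms: C8 triple-bonded to N3, N3 singly bonded to N1, N1 singly bonded to C6, and C6 double-bonded to O2. The formal charges lie side by side in that chain, plus on N3 and minus on N1. On the right stands `C[c:8]1[n:3][n:1][c:6](-c2cccc(C#N)c2)[o:2]1`, a neutral five-membered ring of O2, C8, N3, N1 and C6, with the two nitrogens adjacent and the oxygen between the two carbons. The one new bond is C8-O2, and it joins the two ends of the chain. No link between two atoms is lost. With the ring written in alternating single and double bonds, C8-N3 is a double bond where the left side has a triple bond. N1-C6 rises to a double bond. C6-O2 drops to a single bond. The formal charges are gone on the product side. One set of geometries, optimised at B3LYP-D3(BJ)/def2-SVP, serves both levels; each reaction energy is taken between the reactant and the product, each at its lowest located minimum; the comparison is of electronic energies in the gas phase. This step's reaction energy is -30.0 kcal/mol at B3LYP/def2-SVP and -30.6 kcal/mol at B3LYP-D3(BJ)/def2-SVP; the shift is -0.6 kcal/mol. In this class, with 134 steps counted, the median shift is -0.9 kcal/mol and eight of ten fall between -1.0 kcal/mol and -0.5 kcal/mol; this step is among those counted and lies inside that span. With a further step of this class in hand, take 0.9 kcal/mol off the value at B3LYP/def2-SVP, and the result estimates that step's reaction energy at B3LYP-D3(BJ)/def2-SVP, give or take 0.4 kcal/mol (how far that span reaches from its median); such a margin covers the move from one level to the other and says nothing of the error left at the second. Worked on this step, -30.0 kcal/mol less 0.9 kcal/mol makes -30.9 kcal/mol, where B3LYP-D3(BJ)/def2-SVP gives -30.6 kcal/mol; the difference, 0.3 kcal/mol, is inside the margin. B3LYP-D3(BJ)/def2-SVP puts this step's reaction energy too high: on the same geometries ωB97M-V/def2-TZVP gives -38.7 kcal/mol.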